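Which bonds are new on the product side of this step, which are gone between the labelled atoms, and what sits at the reacting atoms?

On the left stands `C1COC(C2(C3OCCO3)C[C:2](=[O+:9][O-:7])C2)O1`. Here C2 carries O9 through a double bond, and O7 is the terminal oxygen, bonded to O9 alone. O9 bears a formal positive charge and O7 a formal negative charge. The two remaining neighbours of C2 are methylene carbons, and C2 carries no hydrogen. The carbocycle of this molecule counts four carbon atoms. The ring carbon opposite C2 bears two dioxolane groups. Each dioxolane ring counts five atoms, two of them oxygen, and is attached through the carbon that lies between those two oxygens. On the right stands `C1COC(C2(C3OCCO3)C[C:2]3(C2)[O:7][O:9]3)O1`. As drawn, from left to right, this step is a closure of a carbonyl oxide to a dioxirane.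

The product holds a three-membered ring of one carbon and two oxygen atoms. C2-O7 forms, and this new bond closes that ring on C2. C2-O9 drops to a single bond, and the drawing shows no bond lost outright, since the link between these two atoms remains. O7 is now bonded to two atoms, C2 and O9, and it no longer stands at the end of a chain. The product is drawn with no formal charge on either oxygen. C2 now has four single bonds, two to the oxygens and two to the methylene carbons, and it is the one atom shared by the new ring and the carbocycle.

One set of geometries, optimised at B3LYP-D3(BJ)/def2-SVP, serves both levels; all energies are electronic energies in the gas phase; each reaction energy is taken between the reactant and the product, each at its lowest located minimum. For this step the calculation gives a reaction energy of -26.3 kcal/mol at M06-2X/def2-TZVP and of -25.6 kcal/mol at ωB97M-V/def2-TZVP: a shift of +0.7 kcal/mol. Within the class, over 32 counted steps, shifts run from +1.0 kcal/mol to +1.4 kcal/mol in eight cases of ten, with a median of +1.3 kcal/mol; this step is among those counted and lies under that span. On a further step of the class, its reaction energy at M06-2X/def2-TZVP plus 1.3 kcal/mol stands for the one at ωB97M-V/def2-TZVP, allowing 0.3 kcal/mol (how far that span reaches from its median); that margin is on the change of level alone. Applied to this step, the rule turns -26.3 kcal/mol into -25.0 kcal/mol (plus 1.3 kcal/mol); the calculation at ωB97M-V/def2-TZVP has -25.6 kcal/mol, 0.6 kcal/mol away, outside the margin; if the 1.3 kcal/mol is left out, the gap comes to 0.7 kcal/mol.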